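Look first at what sits around the reacting atoms in `C[SiH:7](C)[CH2:1][C:6](=[O:9])c1ccncc1`. C1 is a methylene carbon, and it carries a silicon, Si7, which bears two methyl groups and one hydrogen. Next to C1 stands the carbonyl carbon C6, doubly bonded to O9 and carrying a pyridine ring. So you have a chain of silicon, carbon, carbon and oxygen, with Si7 at one end and O9 at the other. Here is the step as drawn: `C[SiH:7](C)[CH2:1][C:6](c1ccncc1)=[O:9]>>C[SiH:7](C)[O:9][C:6](c1ccncc1)=[CH2:1]`. You can see that Si7-O9 forms and Si7-C1 breaks, while C1-C6 rises to a double bond and C6-O9 drops to a single bond. As drawn, from left to right, this step is a 1,3-shift of a silyl group from carbon to oxygen.

What should you expect from the structures alone? The forecaster reasoned that silicon would readily take on a fifth partner. It reasoned that the short chain would hold O9 close and that O9 could begin to bind to Si7 while Si7-C1 was still intact. Si7-C1 would stretch and release only once silicon had become hypervalent. So the forecaster expected Si7-O9 to change before Si7-C1. All of this should happen in a single passage over one saddle, with no intermediate. The forecaster reasoned that the cyclic arrangement of Si7, C1, C6 and O9 would be costly to reach. It argued that breaking the silicon-carbon bond would also be costly, and it judged the barrier from those two costs. The forecaster judged that the driving force would be moderate and that both bond changes would share the cost, so it expected the transition state near the middle of the path.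

Now walk along the path. Energies are given in electronic energy at B3LYP-D3(BJ)/def2-SVP in the gas phase, unless something else is named, and a barrier is counted from the minimum at the reactant end of the path. Bond orders are Wiberg bond orders in the IAO basis.

Where does the transition state lie? The transition state comes at 56% of the stretch of the path in which the bonds change. Turn to Si7 and its two partners, O9 and C1: at 56% of the stretch of the path in which the bonds change the electronic energy at B3LYP-D3(BJ)/def2-SVP in the gas phase is 33.8 kcal/mol above the minimum at the reactant end of the path, with Si7-O9 at 1.97 Å (bond order 0.41), Si7-C1 at 2.29 Å (0.37). The blind forecast that the transition state would be central holds: judged by how far the bond changes have come at the transition state, 55% on average (under 40% early, over 60% late), the transition state is central; the per cent of the stretch says where it lies on the way, which is another measure.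

How high is the barrier? The calculation finds a barrier in electronic energy above the minimum at the reactant end of the path at ωB97M-V/def2-TZVP//B3LYP-D3(BJ)/def2-SVP in the gas phase that comes to 30.4 kcal/mol, beside a barrier in electronic energy above the minimum at the reactant end of the path at B3LYP-D3(BJ)/def2-SVP in the gas phase that comes to 33.8 kcal/mol. The blind forecast of 30.0 kcal/mol for the barrier in electronic energy above the minimum at the reactant end of the path at B3LYP-D3(BJ)/def2-SVP in the gas phase lies 3.8 kcal/mol under the calculated value.

Do the two bonds at silicon change together or one after the other? Si7-C1 and Si7-O9 are about equally far along at the transition state. Si7-O9 is half changed at 53% of the stretch of the path in which the bonds change; Si7-C1 is half changed at 53% of that stretch. The blind forecast that Si7-O9 would change before Si7-C1 along the path stays open: the calculation does not settle it.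

Then the shape of the whole path: the forecast that the path would run in one stage holds: along the path the bonds change in one stage.

Go on along the path and look at Si7 once again: at 98% of the stretch of the path in which the bonds change the electronic energy at B3LYP-D3(BJ)/def2-SVP in the gas phase is 15.6 kcal/mol above the minimum at the reactant end of the path, with Si7-O9 at 1.77 Å (bond order 0.69), Si7-C1 at 2.74 Å (0.04). The point at 98% of that stretch is not the path's end: its energy stands 22.3 kcal/mol above the minimum at the product end of the path. In the calculation the step has a -6.7 kcal/mol reaction energy in electronic energy between the minima at the two ends of the path at B3LYP-D3(BJ)/def2-SVP in the gas phase.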